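The bonds to make, read off `[CH:4]#[N+:5][CH2-:3].CC(C)(Br)[CH:1]=[O:7]>>CC(C)(Br)[C@@H:1]1[CH:4]=[N:5][CH2:3][O:7]1`, are C4-C1 and C3-O7. The step drawn here, read from left to right, is a 1,3-dipolar cycloaddition of a nitrile ylide to a carbonyl group. On the left stand two molecules. `[CH:4]#[N+:5][CH2-:3]` is the nitrile ylide, a chain of three atoms: C4 carries one hydrogen and a triple bond to N5, N5 carries the formal plus charge, and C3 is a methylene end with the formal minus charge. `CC(C)(Br)[CH:1]=[O:7]` is an aldehyde: C1 carries one hydrogen and a double bond to O7, and its third neighbour is a carbon bearing a bromine and two methyl groups. On the right stands one molecule, `CC(C)(Br)[C@@H:1]1[CH:4]=[N:5][CH2:3][O:7]1`. It is a five-membered ring with one nitrogen and one oxygen in it, and it carries no formal charges. C1-O7 drops to a single bond. The triple bond of the ylide appears in the product as a carbon-nitrogen double bond. No bond breaks outright. C1 is drawn as a stereocentre with one configuration. One set of geometries, optimised at B3LYP-D3(BJ)/def2-SVP, serves both levels; reaction energies are differences between the separate, relaxed molecules of the two sides; all energies are electronic energies in the gas phase. At B3LYP-D3(BJ)/def2-SVP this step's reaction energy is -56.7 kcal/mol; at ωB97M-V/def2-TZVP it is -63.2 kcal/mol; the shift is -6.5 kcal/mol. For this class (51 counted steps), the same change of level shifts the reaction energy by -6.0 kcal/mol in the median, by -6.5 kcal/mol to -5.2 kcal/mol in eight of ten; this step is among those counted and lies at the lower end of that span. For a further step of this class, take 6.0 kcal/mol off the value at B3LYP-D3(BJ)/def2-SVP, and the result estimates its reaction energy at ωB97M-V/def2-TZVP, give or take 0.8 kcal/mol, as far as that span reaches from the median; it is the shift's spread that the margin measures: how near either level comes to the true value is another matter. On this step: -56.7 kcal/mol less 6.0 kcal/mol gives -62.7 kcal/mol, where ωB97M-V/def2-TZVP gives -63.2 kcal/mol; 0.5 kcal/mol apart, inside the margin.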